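Which bonds change in `[H]/N=[CH:8]/C.C=[C:6](C)[NH2:7]>>[H]/N=[C:8](/C)[C:6](=C)C.[NH3:7]`, and what do I allow for in its barrier?

The steps classed with this one are steps that start from two molecules, taken from a public data set and computed anew; they share one pattern of bonds with it: a carbon-carbon bond forms, a hydrogen-nitrogen bond forms, a carbon-hydrogen bond breaks and a carbon-nitrogen bond breaks. Of a structure only the changing bonds, and which of them have an atom in common, decide on membership; 10 non-hydrogen atoms is the largest member's size.

C6-C8 and N7-H8 have to be made, and C8-H8 and C6-N7 have to be broken. The molecule holding C8 is an imine: C8 bears a methyl group and H8, its only hydrogen, and a double bond joins it to a nitrogen with one hydrogen. The molecule holding C6 is an enamine: C6 bears a methyl group and the amino nitrogen N7, and a double bond joins it to a methylene end. N7 carries two hydrogens, and C6 is its only bonded carbon. Each molecule brings a bonded pair to the step: the imine brings C8 with H8, the enamine brings C6 with N7. The pairs exchange partners, carbon with carbon and nitrogen with hydrogen. At the saddle point the reacting atoms C6, C8, H8 and N7 form a ring of four atoms. In the organic product, C8 bears C6 where H8 stood, and the new C6-C8 bond puts the carbon-nitrogen double bond and the carbon-carbon double bond on neighbouring carbons. N7 departs as ammonia, with H8 as its third hydrogen.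

Counted from the separated molecules: electronic energies, gas phase, geometries from B3LYP-D3(BJ)/def2-SVP throughout. 81.5 kcal/mol at B3LYP/def2-SVP, 75.4 kcal/mol at B3LYP-D3(BJ)/def2-SVP: this step's barrier moves by -6.1 kcal/mol between the two. Among the 130 steps of its class computed alike the median move is -6.1 kcal/mol; between -7.7 kcal/mol and -4.8 kcal/mol lie eight of ten: this step lies inside that span. The barrier at B3LYP-D3(BJ)/def2-SVP of a next step computed alike is estimated by its barrier at B3LYP/def2-SVP with the class's median added, give or take 1.6 kcal/mol: in the class itself that held for eight of ten or more of the steps. On this step itself the barrier at B3LYP/def2-SVP lies 6.1 kcal/mol from the one at B3LYP-D3(BJ)/def2-SVP; the median added brings it to 75.4 kcal/mol, 0.0 kcal/mol away: within the allowance. This step belongs to the 130 steps counted.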